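Read from left to right, `COC(=O)c1ccc([S@@:2](=[O:9])[S:5][CH3:1])cc1>>COC(=O)c1ccc([S:2][OH:9])cc1.[S:5]=[CH2:1]` starts from one molecule in which S2 bears three groups as drawn: an aryl ring, O9 through a double bond, and S5 through a single bond. The aryl ring carries a methyl ester group para to S2. S5 links S2 to C1, the carbon of a methyl group, and H1 is one of the three hydrogens on C1. As drawn, from left to right, this step is a syn elimination of a thiosulfinate over five centres, giving a thiocarbonyl compound and a sulfenic acid. The five centres are O9, S2, S5, C1 and H1, a chain in the reactant whose two ends, O9 and H1, share no bond as drawn. S2 is a stereocentre in the reactant. H1-C1 breaks and H1-O9 forms, which joins the two ends of that chain. S5-S2 breaks, and this parts the molecule into two products. C1-S5 rises to a double bond. In the sulfenic acid `COC(=O)c1ccc([S:2][OH:9])cc1`, O9 now bears the former H1 and is singly bonded to S2, which has lost its stereocentre. In the thiocarbonyl compound `[CH2:1]=[S:5]`, C1 now bears two hydrogens.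

Barriers from the reactant at its lowest located minimum, in electronic energy, in the gas phase, on geometries optimised at B3LYP-D3(BJ)/def2-SVP. The barrier of this step: 17.0 kcal/mol at B3LYP/def2-SVP; 17.9 kcal/mol at B3LYP-D3(BJ)/def2-SVP; the move, +0.9 kcal/mol. The median move among 96 steps of its class computed alike is +0.7 kcal/mol; eight of ten of those steps lie between +0.1 kcal/mol and +1.9 kcal/mol: this step lies inside that span. Here the allowance outweighs the class's median move, +0.7 kcal/mol; for a next step computed alike, put the B3LYP-D3(BJ)/def2-SVP barrier at the B3LYP/def2-SVP barrier plus the class's median, allowance 1.2 kcal/mol: for eight of ten or more of the counted steps the allowance was enough. Before anything is added, this step's two barriers stand 0.9 kcal/mol apart; the sum with the median is 17.7 kcal/mol, 0.2 kcal/mol the distance left: within the allowance. This step belongs to the 96 steps counted. Oxidised sulfur needs a larger basis than def2-SVP. With the geometries unchanged, a better level, ωB97M-V/def2-TZVP, gives this step a barrier of 29.6 kcal/mol.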